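`COc1ccccc1[C:7]([O:2][CH2:1][C:9]#[CH:5])=[CH2:3]`

Let us begin with the ring: six reacting atoms, C3, C7, O2, C1, C9 and C5, close up at the transition state. Here is the step on the board: `COc1ccccc1[C:7]([O:2][CH2:1][C:9]#[CH:5])=[CH2:3]>>COc1ccccc1[C:7](=[O:2])[CH2:3][CH:5]=[C:9]=[CH2:1]`. The step drawn here, read from left to right, is a propargyl Claisen-type [3,3]-sigmatropic rearrangement to an allene. On the left, C7 carries the aryl ring with its methoxy group, a double bond to C3, and O2; O2 is tied through C1 to C9, and C9 is triple-bonded to C5. On the right, C3-C5 forms and O2-C1 breaks. C7-O2 rises to a double bond, C3-C7 drops to a single bond, and C1-C9 gains double-bond character, while C9-C5 is drawn as a double bond in the product.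

What do we mean when we say the barrier of this step? How high is the saddle point, and does the answer change with the kind of energy, or with the place where we start the count?

We settle the convention now: what follows is electronic energy at ωB97M-V/def2-TZVP on geometries from B3LYP-D3(BJ)/def2-SVP in the gas phase wherever nothing else is named, with each barrier counted from the reactant at its lowest located minimum. For the bare electronic energy, the calculation gives a barrier of 28.1 kcal/mol in electronic energy above the reactant at its lowest located minimum at ωB97M-V/def2-TZVP//B3LYP-D3(BJ)/def2-SVP in the gas phase. Now we bring in the zero-point energy, and we reach a barrier of 27.1 kcal/mol in electronic energy with zero-point energy above the reactant at its lowest located minimum at ωB97M-V/def2-TZVP//B3LYP-D3(BJ)/def2-SVP in the gas phase. Going from electronic energy to electronic energy with zero-point energy at B3LYP-D3(BJ)/def2-SVP in the gas phase moves the barrier, counted from the reactant at its lowest located minimum, by 1.0 kcal/mol, which counts as about the same.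

The next kind on our board is enthalpy. The enthalpy of activation is the difference in enthalpy between the saddle point and the reactant, the heat taken up on reaching the saddle point at constant pressure. For this kind of energy we write a barrier of 26.6 kcal/mol in enthalpy above the reactant at its lowest located minimum at ωB97M-V/def2-TZVP//B3LYP-D3(BJ)/def2-SVP in the gas phase. Going from electronic energy to enthalpy at B3LYP-D3(BJ)/def2-SVP in the gas phase lowers the barrier, counted from the reactant at its lowest located minimum, by 1.5 kcal/mol.

With a harmonic treatment, the computed value is a barrier of 27.9 kcal/mol in free energy (harmonic, 1 atm) above the reactant at its lowest located minimum at ωB97M-V/def2-TZVP//B3LYP-D3(BJ)/def2-SVP in the gas phase. Going from electronic energy to free energy (harmonic, 1 atm) at B3LYP-D3(BJ)/def2-SVP in the gas phase moves the barrier, counted from the reactant at its lowest located minimum, by 0.2 kcal/mol, which counts as about the same. Treating the low modes after Grimme, we write a barrier of 27.8 kcal/mol in free energy (low modes after Grimme, 1 atm) above the reactant at its lowest located minimum at ωB97M-V/def2-TZVP//B3LYP-D3(BJ)/def2-SVP in the gas phase.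

Then we change the standard state. The harmonic treatment now stands at a barrier of 27.9 kcal/mol in free energy (harmonic, 1 M) above the reactant at its lowest located minimum at ωB97M-V/def2-TZVP//B3LYP-D3(BJ)/def2-SVP in the gas phase. The treatment of the low modes stands at a barrier of 27.8 kcal/mol in free energy (low modes after Grimme, 1 M) above the reactant at its lowest located minimum at ωB97M-V/def2-TZVP//B3LYP-D3(BJ)/def2-SVP in the gas phase.

From where do we count? Each barrier so far starts at the reactant at its lowest located minimum. The minimum at the reactant end of the path is a starting point of its own. The saddle point carries a barrier of 26.4 kcal/mol in electronic energy above the minimum at the reactant end of the path at ωB97M-V/def2-TZVP//B3LYP-D3(BJ)/def2-SVP in the gas phase.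

Where does the step lead? The step shows a -28.0 kcal/mol reaction energy in electronic energy between the minima at the two ends of the path at ωB97M-V/def2-TZVP//B3LYP-D3(BJ)/def2-SVP in the gas phase. The path has a -30.5 kcal/mol reaction energy in electronic energy between the minima at the two ends of the path at B3LYP-D3(BJ)/def2-SVP in the gas phase.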